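Take the reaction as drawn, `C/[N:1]=[CH:6]/[CH:7]=[C:4](/c1ccncc1)[CH3:8]>>C[NH:1]/[CH:6]=[CH:7]\[C:4](c1ccncc1)=[CH2:8]`, and begin with what sits on the atoms that react. What does N1 carry? A methyl group and a double bond to C6, with that methyl group and C7 trans across the double bond. C6 and C7 each bear one hydrogen, and C7 is double-bonded to C4. What does C4 hold? Two groups: a pyridine ring, bound through the carbon opposite the ring nitrogen, and the methyl group C8, one of whose hydrogens is H8. The step drawn here, read from left to right, is a [1,5] sigmatropic shift of hydrogen from a methyl group, cis to the imine carbon and facing the lone pair of nitrogen, to the nitrogen of a 1-azadiene, giving a dienamine. Which bonds must change? Start with the hydrogen: H8-C8 breaks and H8-N1 forms. Now take the chain from N1 to C8. C6-N1 drops to a single bond, and C7-C6 rises to a double bond. C4-C7 drops to a single bond, and C8-C4 rises to a double bond. What is new in the product? N1 bears the former H8 beside its methyl group and is now an amine nitrogen, C8 is a methylene end on C4, and N1 and C4 stand cis across the new double bond between C6 and C7. Both barriers start from the reactant at its lowest located minimum; B3LYP-D3(BJ)/def2-SVP is the level of geometries, harmonic frequencies and energies alike; the gas is ideal, 1 atm, 298.15 K; in this class one molecule passes through the saddle point. A free energy of activation holds more than the electronic barrier: the changes in zero-point energy and thermal enthalpy, and the entropy change times minus the temperature. In free energy the barrier of this step reads 24.8 kcal/mol, in electronic energy 26.8 kcal/mol: they differ by the correction, -2.0 kcal/mol. -1.8 kcal/mol is the median correction over 193 of the class's steps, and -2.2 kcal/mol to -1.2 kcal/mol holds four in five of them; the step told here lies inside that range. Take 1.8 kcal/mol off a further step's electronic barrier to estimate its barrier in free energy; of the class's counted steps at least four in five lay within the margin, 0.6 kcal/mol. Here: 25.0 kcal/mol with the median correction, 24.8 kcal/mol by the calculation: 0.2 kcal/mol apart, inside the margin.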